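Let us start where the forecaster starts, with nothing but the two drawings on the board. The forecaster thought at once of a ring-closing addition in which both new bonds would form in one go. Here is the reaction as drawn: `C1CC1[C:3]([CH:8]=[CH2:7])=[CH2:2].[CH2:1]=[CH2:9]>>C1CC1[C:3]1=[CH:8][CH2:7][CH2:1][CH2:9][CH2:2]1`. For names, partner A is `[CH2:7]=[CH:8][C:3](=[CH2:2])C1CC1`, which bears C2, C3, C7 and C8, and partner B is `[CH2:1]=[CH2:9]`, which bears C1 and C9. Reading the drawing, C7-C1 forms and C2-C9 forms, so a six-membered carbon ring closes. The cyclopropyl group stands on C3, which is an inner carbon of the four-carbon chain, next to C2.

The forecaster reasoned that the two-carbon partner carries no group that would help the addition. It reasoned that the barrier would come from bending both partners toward the ring and from giving up conjugation. The forecaster thought the cyclopropyl group might feed some electron density into the four-carbon chain, and it expected the barrier to come down somewhat from that of the unsubstituted case. For the lengths, the forecaster argued that the group next to C2 would keep the incoming carbon at a greater distance there, so it expected C2-C9 to be the longer of the two forming bonds. The forecaster judged that the saddle point would lie in the middle of the path.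

Now we turn to the optimised saddle point, where the reacting atoms form a ring of six atoms. We take the geometry before any energy, beginning at the vinyl end of partner A. There the structure has C7-C1 measuring 2.29 Å at the transition state. On this bond, the forecast of 2.24 Å for C7-C1 was 0.05 Å too short, which counts as a hit. At the other end, beside the carbon that bears the cyclopropyl group, we find C2-C9 measuring 2.25 Å. The forecast of 2.28 Å for C2-C9 was 0.03 Å too long, which counts as a hit.

Next we want the height of the climb, and for that we need a convention on the board: energies are given in electronic energy at ωB97M-V/def2-TZVP//B3LYP-D3(BJ)/def2-SVP in the gas phase, unless something else is named, and a barrier is counted from the separated molecules. A look at the two partners separately comes before the total. Bending them costs something, and the electronic distortion energy of partner B at B3LYP-D3(BJ)/def2-SVP in the gas phase, 7.5 kcal/mol, is smaller than that of partner A, 18.4 kcal/mol. Against that cost stands an electronic interaction energy of -10.0 kcal/mol between the two distorted partners at the transition state at B3LYP-D3(BJ)/def2-SVP in the gas phase. With geometry and energy at one level, the calculation gives a barrier of 15.8 kcal/mol in electronic energy above the separated molecules at B3LYP-D3(BJ)/def2-SVP in the gas phase. With the energy refined on the same geometry, we arrive at a barrier of 22.2 kcal/mol in electronic energy above the separated molecules at ωB97M-V/def2-TZVP//B3LYP-D3(BJ)/def2-SVP in the gas phase. For this number, the blind forecast of 21.5 kcal/mol for the barrier in electronic energy above the separated molecules at ωB97M-V/def2-TZVP//B3LYP-D3(BJ)/def2-SVP in the gas phase was 0.7 kcal/mol too low, which counts as a hit.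

The remaining question is where along the path the saddle point sits, and how far the new bonds have come. One more convention: charges are IAO charges and bond orders are Wiberg bond orders in the IAO basis, at B3LYP-D3(BJ)/def2-SVP. Bond by bond, C7-C1 has made 34% of its change in bond order at the transition state, and C2-C9 has made 36% of its change in bond order. As to the position on the path, the blind forecast that the transition state would be central does not hold: this is an early transition state.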